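`Clc1ccc([CH:7]=[N+:1]=[N-:6])cc1.C[C:4]#[C:5]Br`

C7 is the carbon end of the diazo unit. It carries one hydrogen and a phenyl ring with a chlorine para to the point of attachment, and it is double-bonded to N1, which bears the formal plus charge; the terminal N6 bears the formal minus charge. The partner is a short alkyne: C4 carries a methyl group, C5 carries a bromine, and a triple bond joins the two carbons. The step as drawn is `Clc1ccc([CH:7]=[N+:1]=[N-:6])cc1.C[C:4]#[C:5]Br>>C[C:4]1=[C:5](Br)[N:6]=[N:1][C@H:7]1c1ccc(Cl)cc1`.

Which atoms end up joined? In the product C7 is bonded to C4, and N6 is bonded to C5. Both of these new bonds form in the same step, and no atom leaves. N1, in the middle of the diazo unit, takes on no new partner.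

Which end of the alkyne goes to which end of the diazo unit? The alkyne has two different ends, so two pairings can be drawn. The product as given holds one of them: the carbon with the methyl group is joined to the carbon with the aryl group, and the carbon with the bromine is joined to the terminal nitrogen.

What does the product look like? It has a five-membered ring, read around as C7, C4, C5, N6, N1 and back to C7. The ring holds a double bond between C4 and C5 and another between N6 and N1, and it carries no formal charge. The methyl group stays on C4, the bromine on C5, and the aryl group on C7. C7 now bears four different substituents: hydrogen, the aryl group, N1 and C4. It is a stereocentre, and the product is drawn with one configuration there.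

What shape does the step pass through? At the saddle point the reacting atoms form a ring of five atoms.

Each number in a solvent rests on single points at the gas-phase geometries, in electronic energy at B3LYP-D3(BJ)/def2-SVP, and is set against the gas phase; the barrier is counted from the complex of the two partners; up to 0.5 kcal/mol counts as about the same.

For this saddle point the calculation gives a barrier of 20.4 kcal/mol in the gas phase.

Acetonitrile lowers the barrier by 0.2 kcal/mol in the conductor-like model and lowers it by 0.7 kcal/mol in SMD: the first counts as about the same as in the gas phase.

Toluene lowers the barrier by 0.1 kcal/mol in the conductor-like model and lowers it by 0.5 kcal/mol in SMD: both count as about the same as in the gas phase.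

Acetonitrile and toluene leave the barrier about where the other does, 0.1 kcal/mol apart, both in the conductor-like model.

The charges are IAO charges.

The labelled atoms are C7, N1 and N6 of the diazo unit and C4 and C5 of the alkyne: C7-C4 and N6-C5 form at them, C7-N1 drops to a single bond, and C4-C5, triple as drawn in the alkyne, is double in the product.

At the transition state the labelled atoms bear 0.19 e less charge, signs aside, than at the reactant end of the path.

In every 100 steps computed alike whose labelled atoms bear over 0.10 e less charge, signs aside, at the transition state, acetonitrile in the conductor-like model lowers the barrier in 31, raises it in 32 and leaves it about the same in 37: this step belongs to the 37 with about the same barrier; in SMD acetonitrile lowers this step's barrier.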